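In `[H]/N=[CH:5]/[O:9][CH2:7][NH2:3]>>[O:9]=[CH2:7].[H]/N=[CH:5]/[NH2:3]`, the bond to be made is N3-C5, and the bonds to be broken are C5-O9 and C7-N3. The bonds that change in this step: a carbon-nitrogen bond forms, a carbon-nitrogen bond breaks, a carbon-oxygen bond breaks and a carbon-oxygen single bond becomes a double bond; the members of its class, steps that start from one molecule, drawn from two public data sets and recomputed here, share this pattern. Membership goes by the changing bonds and by which of them share an atom, not by what else the molecule bears; the largest member has 10 non-hydrogen atoms. The reactant is one neutral open-chain molecule, an imidate. At one end stands a nitrogen that bears a hydrogen and is double-bonded to C5. C5 carries one hydrogen of its own and is singly bonded to O9, the oxygen in the middle of the chain. O9 bears no hydrogen and links C5 to C7, a methylene carbon with two hydrogens. C7 also holds N3, a primary amino nitrogen with two hydrogens at the other end of the chain. Each of the two carbons has an oxygen and a nitrogen on it: C5 has O9 and the imine nitrogen, and C7 has O9 and N3. At the saddle point, N3, C5, O9 and C7 make up a ring of four atoms. One molecule gives two: formaldehyde, where C7-O9 rises to a double bond, and formamidine, where C5 now bears N3 as its amino group next to the imine nitrogen. The geometries come from B3LYP-D3(BJ)/def2-SVP; the barriers, electronic energies in the gas phase, count from the minimum at the reactant end of the path. The barrier of this step: 50.9 kcal/mol at B3LYP/def2-SVP; 50.3 kcal/mol at B3LYP-D3(BJ)/def2-SVP; the move, -0.6 kcal/mol. Eight of ten of the 128 steps of its class computed alike show a move between -2.0 kcal/mol and -0.4 kcal/mol, with a median of -0.9 kcal/mol: this step lies inside that span. The class's median move, -0.9 kcal/mol, is smaller than the allowance, so it is the allowance that counts; the barrier at B3LYP-D3(BJ)/def2-SVP of a next step computed alike is estimated by its barrier at B3LYP/def2-SVP with the class's median added, give or take 1.1 kcal/mol: the sum lay that near in eight of ten or more of the steps counted. Left as it stands, this step's 50.9 kcal/mol at B3LYP/def2-SVP lies 0.6 kcal/mol from its barrier at B3LYP-D3(BJ)/def2-SVP; adding the median gives 50.0 kcal/mol and leaves 0.3 kcal/mol: within the allowance. This step is itself among the 128 steps counted.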